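`C/[N:7]=[N+:4](\C)[N-:9]C(=O)C(F)(F)F.C1CC1[CH:1]=[CH2:3]>>C[N:7]1[N:4](C)[N:9](C(=O)C(F)(F)F)[CH2:3][C@H:1]1C1CC1`

`C/[N:7]=[N+:4](\C)[N-:9]C(=O)C(F)(F)F.N#CC[CH:1]=[CH2:3]>>C[N:7]1[N:4](C)[N:9](C(=O)C(F)(F)F)[CH2:3][C@H:1]1CC#N`

Taken from left to right as drawn, the one reaction is a 1,3-dipolar cycloaddition of an azimine to an alkene and so is the other.

Both reactions start from one azimine on the left-hand side, `C/[N:7]=[N+:4](\C)[N-:9]C(=O)C(F)(F)F`: an open chain of three nitrogen atoms, in which N7 and N4 share a double bond, N4 bears the positive formal charge, and N9, which carries the trifluoroacetyl group, bears the negative one. Its partner in each case is an alkene with the double bond C1-C3, in which C3 is a terminal methylene end and C1 bears the group that varies. The right-hand side of each reaction holds a single molecule, built on a five-membered ring of N7, N4, N9, C3 and C1. Two bonds form, in both members alike: N7-C1 and N9-C3. N7-N4 drops to a single bond, C1-C3 drops to a single bond, and the formal charges on N4 and N9 are gone.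

The one change from member to member is the group on C1. In the cyclopropyl member, with the alkene `[CH2:3]=[CH:1]C1CC1`, a three-membered carbon ring is joined to C1 through one of its ring carbons. In the cyanomethyl member, with the alkene `[CH2:3]=[CH:1]CC#N`, a methylene carbon is bound to C1 and carries the cyano group, which stands one atom removed from C1. On each side of each reaction the group sits directly on C1, an atom whose bonds change: on an alkene carbon at the left, on the ring carbon bound to N7 and C3 at the right.

What is compared throughout is the electronic reaction energy at B3LYP-D3(BJ)/def2-SVP; lower means more negative or less positive, and a lower member is named only where the two differ by more than 1.0 kcal/mol; in the solvent model no structure is relaxed again: reactants and products stand as optimised in the gas phase; either member's reaction energy is a difference between the separate, relaxed molecules of the two sides: right-hand side less left-hand side.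

The cyclopropyl member has a reaction energy of -42.8 kcal/mol in the gas phase, the cyanomethyl member one of -46.9 kcal/mol, so that the cyanomethyl member lies 4.1 kcal/mol lower.

In a conductor-like polarizable continuum model of acetonitrile the cyclopropyl member shows a reaction energy of -36.2 kcal/mol, the cyanomethyl member one of -40.9 kcal/mol; the difference comes to 4.7 kcal/mol, and the lower value belongs to the cyanomethyl member.

On paper, the cyanomethyl member's reaction forwards and the cyclopropyl member's backwards add up to an exchange, whose energy is the cyanomethyl member's reaction energy less the cyclopropyl member's.

As the medium changes, the cyclopropyl member's reaction energy shifts by +6.6 kcal/mol, the cyanomethyl member's by +6.0 kcal/mol; that takes the difference from -4.1 kcal/mol to -4.7 kcal/mol: a change of 0.6 kcal/mol.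

In this class, where 289 pairs of 214 reactions are counted, the median sizes are 6.1 kcal/mol for the shift of a reaction energy and 1.0 kcal/mol for the change of a difference; in eight pairs out of ten the change stays at 1.7 kcal/mol or less; ranking is possible in the gas phase for 224 pairs: in the conductor-like model of acetonitrile the ranking comes out the same in 193, opposite in 1, too close to call in 30; that count includes this pair.

For a pair of the class that was not counted, take the difference in the conductor-like model of acetonitrile to be its value in the gas phase: within 1.7 kcal/mol of that value eight times out of ten; the ranking is kept in 193 of 224 ranked pairs; one reaction energy alone shifts by 6.1 kcal/mol in the median, at least double the 1.0 kcal/mol of a difference; agreement between the two settings is counted; the accuracy of the continuum model is a separate matter.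

The rule, applied to this pair, misses by 0.6 kcal/mol, within the 1.7 kcal/mol allowed; and the cyanomethyl member keeps the lower reaction energy from the gas phase to the conductor-like model of acetonitrile.

How often such an estimate holds was counted on some computed cases of the class; for further cases it may hold less often.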